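`COC(=O)c1ccc([C@@H:6]2[CH2:4][CH:1]=[N:8]2)cc1`

On C6 sits a benzene ring, and at the para position of that ring stands a methyl ester. C6 also holds one hydrogen and is the one stereocentre in the drawing. Its neighbour C4 is a methylene carbon with two hydrogens. C1 holds one hydrogen, and N8 carries no group and no hydrogen at all. The starting molecule `COC(=O)c1ccc([C@@H:6]2[CH2:4][CH:1]=[N:8]2)cc1` has a ring of four atoms, three of them carbon and one nitrogen, and the ester-bearing benzene ring hangs from that ring. Walking round the ring from the carbon with the benzene ring gives C6, C4, C1, N8 and back to C6. The ring's one double bond joins C1 to N8, and C6 and C4 are both saturated.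

The whole change is written `COC(=O)c1ccc([C@@H:6]2[CH2:4][CH:1]=[N:8]2)cc1>>COC(=O)c1ccc(/[CH:6]=[N:8]\[CH:1]=[CH2:4])cc1`. Nothing is added and nothing is lost, and the product is an isomer of the starting material. The ring opens: C4-C6 breaks, C4-C1 rises to a double bond, N8-C6 rises to a double bond, and C1-N8 drops to a single bond. The product `[CH2:4]=[CH:1]/[N:8]=[CH:6]\c1ccc(C(=O)OC)cc1` is an open chain of four atoms, running C6, N8, C1, C4, with a double bond at each end and a single bond in the middle. The benzene ring stays on C6 with its ester at the para position, and C6 keeps its hydrogen. The stereocentre of the drawing is gone. C4 ends as the methylene end of the chain with its two hydrogens, and C1 keeps its hydrogen. N8 still bears no group and now stands inside the chain. The ester and the benzene ring take part in none of the four bond changes.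

This reaction's class has a card, which rests on 44 reactions of our own computing; each is, as drawn, a four-electron ring opening of a 1-azetine, and has a path that joins its two ends; all of them are computed here along the path that forms the new carbon-nitrogen double bond in the (Z) form, and start from a 1-azetine with a group at position 4, the saturated carbon on nitrogen. A barrier counts from the minimum at the reactant end of the path; all energies are electronic, at ωB97M-V/def2-TZVP//B3LYP-D3(BJ)/def2-SVP in the gas phase. From 35.7 kcal/mol to 42.9 kcal/mol run the middle eight tenths of the card's barriers; the median of all is 39.2 kcal/mol. With each member left out in turn, the median of the others misses its barrier by 1.9 kcal/mol on the mean and comes within two kcal/mol for 68% of them. This reaction's own estimate, made without it, is 39.2 kcal/mol. The calculation gives a barrier of 38.8 kcal/mol. This barrier lies inside the span in which eight of ten of the card's barriers lie. The estimate is 0.4 kcal/mol too high; this miss is smaller than the card's mean error, 1.9 kcal/mol. At the saddle point, C4-C6: between 2.13 Å and 2.17 Å in eight of ten of the card's reactions, 2.16 Å by the card's estimate, 2.16 Å in the calculation. The saddle point is central, judged by how far the bond changes have come.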